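Problem. In the reaction `C[N:3]([OH:9])[C@@H:1](C)[NH2:8]>>C[N:3]([NH2:8])[C@H:1](C)[OH:9]` the amino group on C1 and the hydroxyl group on N3 change places across the bond that joins these two atoms. How high is the barrier above the reactant, and which of the two breaking bonds, N3-O9 or C1-N8, is further along at the transition state? The RGD1 data set gives the saddle point and the energies: electronic energies at B3LYP-D3/TZVP in the gas phase, each side as the set optimised it. Ours, on the set's geometries, are the bond orders (Wiberg, IAO basis) and the IAO charges, at B3LYP-D3(BJ)/def2-SVP. The set assigned the saddle point to this reaction with a trained classifier, and it reports no path followed from it at a DFT level. In the set the step runs the other way round, from the side told here as the product; the barrier at the set's level is counted from the set's own energies of the saddle point and of the side told here as the reactant.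

Solution. The drawn structures fix the bookkeeping. In the reactant `C[N:3]([OH:9])[C@@H:1](C)[NH2:8]`, C1 carries a methyl group and the amino nitrogen N8, while N3 carries a methyl group and the hydroxyl oxygen O9. In the product `C[N:3]([NH2:8])[C@H:1](C)[OH:9]`, O9 sits on C1 and N8 sits on N3. C1-N8 and N3-O9 break; C1-O9 and N3-N8 form. The four reacting atoms C1, N3, O9 and N8 make up a ring of four atoms at the transition state.

The forecaster reasoned that a double exchange in so small a ring should suffer from poor orbital overlap. It thought that the lone pair on N3 and the two methyl groups would soften the cost, and that the weak nitrogen-oxygen bond should be the easiest to stretch. The forecaster judged the hydroxyl oxygen a poor nucleophile and the amino group a poor leaving group, and its estimate of the barrier was expected to balance these effects. The forecaster assumed a product below the reactant, so it expected breaking bonds that would be stretched moderately. It expected N3-O9 to be the shorter of the two.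

For the height of the step, the calculation gives a 75.4 kcal/mol barrier above the reactant. The blind forecast of 48.0 kcal/mol for the barrier was 27.4 kcal/mol too low. The balance between the two sides is a -12.3 kcal/mol reaction energy. The back reaction has an 87.7 kcal/mol reverse barrier above the product.

The next question is the geometry of the ring. The optimised saddle point has C1-N8 at 1.67 Å and N3-O9 at 2.26 Å and C1-O9 at 2.17 Å and N3-N8 at 1.73 Å at the transition state. On the carbon-nitrogen distance: the forecast of 2.05 Å for C1-N8 was 0.38 Å too long. The forecast of 1.95 Å for N3-O9 was 0.31 Å too short.

What remains is the extent of change in the two breaking bonds. In bond orders, the bond order of N3-O9 at the transition state, 0.21, is smaller than that of C1-N8, 0.63. As shares of the change between reactant and product, N3-O9 has made 82% of its change in bond order at the transition state, and C1-N8 has made 39% of its change in bond order.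

Answer: a barrier of 75.4 kcal/mol above the reactant at B3LYP-D3/TZVP; N3-O9 further along than C1-N8 at the transition state.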